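`O=[C:1]1[CH2:5][CH:6]=[C:8](C(F)(F)F)[CH2:2][O:3]1>>O=[C:1]=[O:3].FC(F)(F)[C:8]([CH:6]=[CH2:5])=[CH2:2]`

`C[Si](C)(C)[C:8]1=[CH:6][CH2:5][C:1](=O)[O:3][CH2:2]1>>C[Si](C)(C)[C:8]([CH:6]=[CH2:5])=[CH2:2].O=[C:1]=[O:3]`

The pair shown is made of two reactions of a single class: from left to right as drawn, a retro-hetero-Diels-Alder loss of carbon dioxide from a 3,6-dihydro-2-pyranone to a diene each time.

Single change between the two: the trifluoromethyl member has a trifluoromethyl group on C8, and the trimethylsilyl member has a trimethylsilyl group there, bonded through silicon. Left-hand side, both reactions: one molecule, a six-membered ring with a carbonyl group in it. Going round, the ring atoms are C1, C5, C6, C8, C2 and O3, and the carbonyl oxygen hangs on C1. Right-hand side, both reactions: two molecules. One is carbon dioxide, which holds C1 and O3. The other is an open-chain diene, which holds C5, C6, C8 and C2. Two bonds break, C5-C1 and C2-O3, and the ring is gone. Three bonds rise to double bonds: C5-C6, C8-C2 and O3-C1. C6-C8 drops to a single bond. Now the group's position. On the left it sits on a ring atom whose two ring bonds both change, C6-C8 and C8-C2. C2, one of its neighbours, is the carbon that loses O3. C5, the carbon that loses C1, lies one atom beyond C6. On the right the group is on C8 of the diene, between the two double bonds, with C2 as a methylene end on one side and the vinyl carbons C6 and C5 on the other.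

Right-hand side less left-hand side, taken between the separate, relaxed molecules of the two sides: that is either member's reaction energy; lower means more negative or less positive, and a lower member is named only where the two differ by more than 1.0 kcal/mol; only the level changes; the reaction energies stay electronic and in the gas phase; the structures of reactants and products were optimised once, at B3LYP-D3(BJ)/def2-SVP, and both levels use them.

Taken at B3LYP-D3(BJ)/def2-SVP, the reaction energy is 2.7 kcal/mol in the trifluoromethyl member's case and 4.3 kcal/mol in the trimethylsilyl member's: a difference of 1.6 kcal/mol, and the trifluoromethyl member lies lower.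

At ωB97M-V/def2-TZVP, 1.9 kcal/mol is computed as the reaction energy of the trifluoromethyl member, 4.1 kcal/mol as that of the trimethylsilyl member; the difference comes to 2.2 kcal/mol, and the lower value belongs to the trifluoromethyl member.

Run the trimethylsilyl member's reaction forwards and the trifluoromethyl member's backwards, on paper: the energy of that exchange is the trimethylsilyl member's reaction energy less the trifluoromethyl member's.

As the level changes, the trifluoromethyl member's reaction energy shifts by -0.8 kcal/mol, the trimethylsilyl member's by -0.2 kcal/mol: the difference goes from +1.6 kcal/mol to +2.2 kcal/mol, a change of 0.6 kcal/mol.

For this class the count runs over 387 pairs, which draw on 306 reactions: by size, reaction energies shift by 1.3 kcal/mol in the median and differences change by 0.4 kcal/mol; eight in ten differences change by no more than 1.2 kcal/mol; a lower member can be named at B3LYP-D3(BJ)/def2-SVP in 285 pairs: at ωB97M-V/def2-TZVP the same member is lower in 254, the other in none, and the call is too close in 31; this pair was itself counted.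

Given a further pair from this class, take the difference at ωB97M-V/def2-TZVP to be its value at B3LYP-D3(BJ)/def2-SVP: within 1.2 kcal/mol of that value eight times out of ten; the lower member stays the lower in 254 of 285 pairs that can be ranked; single reaction energies are shifted at least twice as much, 1.3 kcal/mol against 0.4 kcal/mol in the median; whether either level is right in itself, these counts do not say.

Carried over unchanged, this pair's difference would be off by 0.6 kcal/mol, within the 1.2 kcal/mol allowed; at B3LYP-D3(BJ)/def2-SVP as at ωB97M-V/def2-TZVP, the lower reaction energy belongs to the trifluoromethyl member.

How often such an estimate holds was counted on some computed cases of the class; for further cases it may hold less often.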